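The bonds we have to make and break all stand in this drawing: `CC/[CH:7]=[N+:8](/C)[O-:5].C[C:6](C)=[CH:1]C(F)F>>CC[C@H:7]1[N:8](C)[O:5][C@@H:1](C(F)F)[C:6]1(C)C`. C7-C6 forms and O5-C1 forms, and those are the two new bonds. Nothing is drawn as cut right through, but C7-N8 drops to a single bond and C6-C1 drops to a single bond.

Let us look at the atoms. C7 carries the ethyl group and a hydrogen, and N8 carries a methyl group and O5. In the second reactant, C6 carries two methyl groups, and C1 carries the difluoromethyl group and a hydrogen. If we walk round the product from C7, we pass N8, O5, C1 and C6 and arrive at C7 again, a ring of five atoms.

As drawn, from left to right, this step is a 1,3-dipolar cycloaddition of a nitrone to an alkene.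

The calculation locates the saddle point of this step with the reacting atoms in a ring of five atoms. Its shape is exo, the reference group being the difluoromethyl group. The saddle point and the minima on both sides are optimised at B3LYP-D3(BJ)/def2-SVP, and every other level we bring in today is a single point on those geometries.

Three things are open on our board. How high does the saddle point stand above the separated molecules? How far does that number differ from level to level while the structures stay as they are? And what becomes of the reaction energy?

We fix our convention: the level is B3LYP-D3(BJ)/def2-SVP in the gas phase, the energies are given in electronic energy and a barrier is counted from the separated molecules, unless something else is named.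

We go through the other levels one functional after another, and we take the shifts ahead of the barriers. With B3LYP-D3(BJ)/def2-SVP as the reference, M06-2X/6-31G(d)//B3LYP-D3(BJ)/def2-SVP gives a barrier, counted from the separated molecules, that is 1.8 kcal/mol higher, in electronic energy in the gas phase. Next on the board, with B3LYP-D3(BJ)/def2-SVP as the reference, ωB97M-V/def2-TZVP//B3LYP-D3(BJ)/def2-SVP gives a barrier, counted from the separated molecules, that is 7.0 kcal/mol higher, in electronic energy in the gas phase. And for the remaining level, with B3LYP-D3(BJ)/def2-SVP as the reference, ωB97X-D/6-311+G(d,p)//B3LYP-D3(BJ)/def2-SVP gives a barrier, counted from the separated molecules, that is 6.5 kcal/mol higher, in electronic energy in the gas phase.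

Those are differences, so what are the barriers themselves? The geometry's own level has a barrier that comes to 11.2 kcal/mol in electronic energy above the separated molecules at B3LYP-D3(BJ)/def2-SVP in the gas phase. In the same order of levels, we write down a barrier that comes to 13.0 kcal/mol in electronic energy above the separated molecules at M06-2X/6-31G(d)//B3LYP-D3(BJ)/def2-SVP in the gas phase. Beside it on the board goes a barrier that comes to 18.2 kcal/mol in electronic energy above the separated molecules at ωB97M-V/def2-TZVP//B3LYP-D3(BJ)/def2-SVP in the gas phase. The row closes with a barrier that comes to 17.7 kcal/mol in electronic energy above the separated molecules at ωB97X-D/6-311+G(d,p)//B3LYP-D3(BJ)/def2-SVP in the gas phase.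

That leaves the product side of the step. What does the ring cost or pay, relative to the two reactants, level by level? At the geometry's own level we find a -26.9 kcal/mol reaction energy in electronic energy between the separate, relaxed molecules of the two sides at B3LYP-D3(BJ)/def2-SVP in the gas phase. The same order continues with a -37.9 kcal/mol reaction energy in electronic energy between the separate, relaxed molecules of the two sides at M06-2X/6-31G(d)//B3LYP-D3(BJ)/def2-SVP in the gas phase. Then we write a -31.1 kcal/mol reaction energy in electronic energy between the separate, relaxed molecules of the two sides at ωB97M-V/def2-TZVP//B3LYP-D3(BJ)/def2-SVP in the gas phase. The row ends with a -29.2 kcal/mol reaction energy in electronic energy between the separate, relaxed molecules of the two sides at ωB97X-D/6-311+G(d,p)//B3LYP-D3(BJ)/def2-SVP in the gas phase.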